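`C=CC[N:6]=[N+:2]=[N-:7].C[C:5](C)=[CH:1][N+](=O)[O-]`

Start with the bonds: what has to be made and what has to be broken among N6, C5, N7 and C1 in this reaction, `C=CC[N:6]=[N+:2]=[N-:7].C[C:5](C)=[CH:1][N+](=O)[O-]>>C=CC[N:6]1[N:2]=[N:7][C@H:1]([N+](=O)[O-])[C:5]1(C)C`? As drawn, from left to right, this step is a 1,3-dipolar cycloaddition of an azide to an alkene. You make two new bonds, N6-C5 and N7-C1, and neither exists on the reactant side. Does anything break outright? No: C5-C1 drops to a single bond, and the two carbons stay joined. What are the two molecules on the left? One is an azide, a chain of three nitrogens, N6, N2 and N7, with N6 at one end carrying an allyl group and N7 at the other end carrying nothing else. The other is a nitroalkene. What sits at its reacting carbons? C1 carries the nitro group and one hydrogen, and C5 carries two methyl groups. On the right stands a single molecule, and it holds a five-membered ring with three nitrogens and two carbons. In that ring N6 is singly bonded to N2, while N2 and N7 share a double bond. The formal charges drawn on N2 and N7 are gone. C1 is a stereocentre as drawn. The geometries come from B3LYP-D3(BJ)/def2-SVP and stay the same at both levels; the comparison is of electronic energies in the gas phase; a reaction energy is the difference between the separate, relaxed molecules of the two sides. The reaction energy of this step is -27.2 kcal/mol at B3LYP-D3(BJ)/def2-SVP, -18.6 kcal/mol at B3LYP-D3(BJ)/def2-TZVP; that is a shift of +8.6 kcal/mol. Over 636 counted steps of this class, shifts run from +6.1 kcal/mol to +8.1 kcal/mol in eight cases of ten, with a median of +6.8 kcal/mol; this step, one of those counted, lies over that span. As to a further step of the class, add 6.8 kcal/mol to its reaction energy at B3LYP-D3(BJ)/def2-SVP to estimate the one at B3LYP-D3(BJ)/def2-TZVP, usually to within 1.3 kcal/mol, that span's farthest reach from its median; it is the shift's spread that the margin measures: how near either level comes to the true value is another matter. Worked on this step, -27.2 kcal/mol plus 6.8 kcal/mol makes -20.4 kcal/mol, against -18.6 kcal/mol at B3LYP-D3(BJ)/def2-TZVP, 1.8 kcal/mol away, outside the margin.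

How often such an estimate holds was counted on some computed cases of the class; for further cases it may hold less often.

This step's reaction energy is better taken from ωB97M-V/def2-TZVP, which on the same geometries gives -30.0 kcal/mol.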